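`COC(=O)C[C:6]#[N+:2][N-:9][CH:4]=[CH2:8]`

The bonds to be made and broken lie along the five-atom chain C6, N2, N9, C4, C8 of the reaction `COC(=O)C[C:6]#[N+:2][N-:9][CH:4]=[CH2:8]>>COC(=O)C[C:6]1=[N:2][N:9]=[CH:4][CH2:8]1`. As drawn, from left to right, this step is a 1,5-electrocyclisation of an N-vinyl nitrile imine. The reactant is an open chain. C6 carries a methylene group bearing a methyl ester, and it is joined by a triple bond to N2, which bears the formal positive charge. N2 is singly bonded to N9, which bears the formal negative charge. N9 is singly bonded to C4, a carbon with one hydrogen, and C4 is joined by a double bond to C8, the terminal methylene carbon. The two ends of the reacting chain, C6 and C8, share no bond in the reactant. One new bond forms, C6-C8, and no bond breaks; each other change is a change of order. C6-N2 goes from a triple bond to a double bond. C4-C8 drops to a single bond. N9-C4 rises to a double bond. N9-N2 is drawn as a single bond on both sides of the arrow. The new ring is five-membered, holds two adjacent nitrogen atoms and carries no formal charge. C8 is its methylene carbon, with two hydrogens, and the ester-bearing methylene group stands on C6 as a substituent of the ring. Barriers from the reactant at its lowest located minimum, in electronic energy, in the gas phase, on geometries optimised at B3LYP-D3(BJ)/def2-SVP. From M06-2X/def2-TZVP to ωB97M-V/def2-TZVP this step's barrier goes from 17.1 kcal/mol to 13.1 kcal/mol: by -4.0 kcal/mol. The class's own record, 99 steps computed alike: a median move of -4.1 kcal/mol, eight of ten from -5.1 kcal/mol to -3.7 kcal/mol: this step lies inside that span. In eight of ten or more of these steps the class's median, added to the barrier at M06-2X/def2-TZVP, gave the barrier at ωB97M-V/def2-TZVP to within 1.0 kcal/mol: on a next step of the class computed alike allow for that much. For this step too the sum came within the allowance: 13.0 kcal/mol, 0.1 kcal/mol from its barrier at ωB97M-V/def2-TZVP; without the median added the miss is 4.0 kcal/mol; this step is itself among the 99 steps counted.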